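Seeing `[H]/N=[C:6]1/C[C:9]1(C)[NH:7]C.[NH:2]=[CH2:8]>>[H]/N=[C:6](/C/[C:9](C)=[N:7]/C)[CH2:8][NH2:2]`, the forecaster thought of a group transfer of the ene type. Partner A is `[H]/N=[C:6]1/C[C:9]1(C)[NH:7]C`, which bears H7, C6, N7 and C9, and partner B is `[CH2:8]=[NH:2]`, which bears N2 and C8. C6 and C9 belong to a three-membered ring closed by a methylene carbon. C6 carries the imine, while C9 carries a methyl group and the methylamino group that holds H7. As drawn, C8-C6 and N2-H7 form, C6-C9 and N7-H7 break, C9-N7 rises to a double bond and C8-N2 drops to a single bond.

What would such a step cost? The forecaster reasoned that the price would be the pi bond of partner B and the ring bond, and that the return would be a new carbon-carbon bond, a new bond from nitrogen to hydrogen and a new imine. It reasoned that the three-membered ring would release a great deal of energy as C6-C9 stretches, and that the step would therefore be strongly exothermic. The forecaster assumed that the groups on C9 would stabilise the developing imine at that carbon. It judged that the imine on C6 would carry no penalty, since that group would be unaffected in the product. It thought that hydrogen transfer between two nitrogens would be easy. The forecaster concluded that the barrier would lie below that of an ordinary ene reaction. The forecaster expected an early transition state because so much energy would be set free. The forecaster expected C6-C9 to be stretched yet intact at the transition state, and it expected C8-C6 to be still long there.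

What length does the ring bond take? The optimised structures give C6-C9 at 1.48 Å at the reactant end of the path and C6-C9 at 1.90 Å at the transition state. The forecast of 1.95 Å for C6-C9 came out 0.05 Å too long, which counts as a hit.

And the new bond between the two molecules? The calculation sets C8-C6 at 1.52 Å at the product end of the path against C8-C6 at 2.15 Å at the transition state. The forecast of 2.20 Å for C8-C6 came out 0.05 Å too long, which counts as a hit.

Lengths are one measure, and the next question needs another, one of bonding. Here the bond orders are of Wiberg's kind, in the IAO basis and the charges are IAO charges, at B3LYP-D3(BJ)/def2-SVP. The bond order of C6-C9 at the transition state, 0.44, is smaller than that of N7-H7, 0.73, and the bond order of C8-C6 at the transition state, 0.36, is larger than that of N2-H7, 0.16. Counted as progress, C6-C9 has made 54% of its change in bond order at the transition state, and C8-C6 has made 37% of its change in bond order. For the two bonds to hydrogen, N7-H7 has made 15% of its change in bond order, and N2-H7 has made 12% of its change in bond order. The four forming and breaking bonds have made 29% of their change in bond order on average. The blind forecast that the transition state would be early holds: the transition state is early.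

Where is H7 at this point? The computed geometry has N7-H7 at 1.02 Å at the reactant end of the path and N7-H7 at 1.06 Å at the transition state. On the receiving side, N2-H7 at 1.68 Å stands beside N2-H7 at 1.02 Å at the product end of the path. Along the path the bonds change in one stage. Along the path N7-H7 and N2-H7 change together, and along the path C6-C9 changes before N7-H7.

What happens to the charges on the two nitrogens? N7 shows a charge of -0.39 e on N7 at the reactant end of the path and a charge of -0.26 e on N7 at the transition state. N2 shows a charge of -0.40 e on N2 at the reactant end of the path and a charge of -0.50 e on N2 at the transition state.

Which frontier orbitals face each other across the narrower gap? The relevant levels are the HOMO of partner A at -5.7 eV at B3LYP-D3(BJ)/def2-SVP and the LUMO of partner B at -0.4 eV at B3LYP-D3(BJ)/def2-SVP. The gap from the HOMO of partner B to the LUMO of partner A at B3LYP-D3(BJ)/def2-SVP, 7.0 eV, is larger than the gap from the HOMO of partner A to the LUMO of partner B at B3LYP-D3(BJ)/def2-SVP, 5.3 eV.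

What does it cost to bring each molecule into its shape at the transition state? Energies enter here, and barriers are counted from the separated molecules; unless something else is named they are given in electronic energy, in the gas phase, at ωB97M-V/def2-TZVP//B3LYP-D3(BJ)/def2-SVP. The electronic distortion energy of partner B at B3LYP-D3(BJ)/def2-SVP in the gas phase, 5.9 kcal/mol, is smaller than that of partner A, 34.0 kcal/mol. The 34.0 kcal/mol of electronic energy to distort partner A, the 5.9 kcal/mol of electronic energy to distort partner B and the electronic interaction energy of -19.5 kcal/mol between them add up to the barrier of 20.4 kcal/mol in electronic energy above the separated molecules at B3LYP-D3(BJ)/def2-SVP in the gas phase.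

The height of the climb remains to be asked. The barrier in electronic energy above the separated molecules in the gas phase, always with the saddle point and the minima on both sides as optimised at B3LYP-D3(BJ)/def2-SVP, comes to 20.4 kcal/mol at B3LYP-D3(BJ)/def2-SVP, 30.0 kcal/mol at M06-2X/def2-TZVP and 30.7 kcal/mol at ωB97M-V/def2-TZVP. The blind forecast of 18.0 kcal/mol for the barrier in electronic energy above the separated molecules at ωB97M-V/def2-TZVP//B3LYP-D3(BJ)/def2-SVP in the gas phase came out 12.7 kcal/mol too low.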